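In the step `CC(=O)[N-:9][N+:2](C)=[CH2:7].C/[CH:8]=[CH:3]/C#N>>CC(=O)[N:9]1[N:2](C)[CH2:7][C@H:8](C)[C@H:3]1C#N`, which bonds change between the labelled atoms, and how high is its barrier?

The acetyl group sits on N9, which carries the formal negative charge. The neighbouring N2 carries the formal positive charge, a methyl group and a double bond to C7, a methylene end. In the partner, C8 bears a methyl group and C3 bears a cyano group, each beside one hydrogen, and the two groups are drawn trans across the C8-C3 double bond.

The step drawn here, read from left to right, is a 1,3-dipolar cycloaddition of an azomethine imine to an alkene.

Two bonds form: C7-C8 joins the methylene end to the methyl-bearing alkene carbon, and N9-C3 joins the acetyl-bearing nitrogen to the cyano-bearing alkene carbon. C7-N2 drops to a single bond, and C8-C3 drops to a single bond. The product holds a new five-membered ring that contains both nitrogens along with C7, C8 and C3. N9 and N2 are formally neutral in it, and C8 and C3 are now stereocentres.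

One level throughout, B3LYP-D3(BJ)/def2-SVP, gas phase, geometries and harmonic frequencies included; in this class two molecules meet at the saddle point; each barrier is taken from the separated molecules. To the electronic barrier is added the change in zero-point energy, the energy that a molecule's vibrations keep even at absolute zero. This step's barrier is 4.5 kcal/mol in electronic energy and 6.1 kcal/mol with zero-point energy: a correction of +1.6 kcal/mol. Among 101 steps of this class the correction runs from +1.2 kcal/mol to +1.7 kcal/mol in four cases of five, with +1.5 kcal/mol as its median; the step told here lies inside that range. To estimate a further step of this class, add 1.5 kcal/mol to its electronic barrier and expect to be within 0.3 kcal/mol, as for at least four in five counted steps. The rule's answer for this step is 6.0 kcal/mol, the calculated barrier 6.1 kcal/mol; they part by 0.1 kcal/mol: inside the margin.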